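Look at which groups sit on the reacting atoms in this drawing: `CC/[N:4]=[N+:8](\C)[N-:6]C(C)=O.Cl[C:7]#[CH:2]>>CC[N:4]1[N:8](C)[N:6](C(C)=O)[C:7](Cl)=[CH:2]1`. As drawn, from left to right, this step is a 1,3-dipolar cycloaddition of an azimine to an alkyne.

The azimine is an open chain of three nitrogens, N4, N8 and N6. N4 is the end that carries an ethyl group, and a double bond joins it to N8. N8, the middle atom, carries a methyl group and the formal positive charge. N6, the other end, carries the formal negative charge and an acetyl group, bonded through its carbonyl carbon. The alkyne has two carbons joined by a triple bond: C7 carries a chlorine atom and C2 carries a hydrogen atom. The two ends of the azimine differ, and the two ends of the alkyne differ as well, and the drawing pairs them in one particular way.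

Two bonds form, each between an end of the azimine and an end of the alkyne. N4-C2 forms between the nitrogen with the ethyl group and the carbon with the hydrogen. N6-C7 forms between the nitrogen with the acetyl group and the carbon with the chlorine. Nothing breaks in the drawing. N4-N8 drops to a single bond, and C2-C7, triple in the alkyne, is drawn double in the product. The link between N8 and N6 is drawn single on both sides of the arrow.

What is new in the product is a five-membered ring of three nitrogens and two carbons, drawn with formal charges gone. Within it, N4 has single bonds to its ethyl group, to N8 and to C2, while C7 bears the chlorine and a double bond to C2, which bears the hydrogen.

In this class two molecules meet at the saddle point; level, geometries and harmonic frequencies: B3LYP-D3(BJ)/def2-SVP; ideal gases, 298.15 K, 1 atm each; barriers count from the separated molecules. The Gibbs free energy of activation is the electronic barrier plus the changes in zero-point energy and thermal enthalpy, plus the entropy term, which is minus the temperature times the change in entropy. The barrier goes from 7.2 kcal/mol in electronic energy to 20.6 kcal/mol in free energy: by +13.4 kcal/mol. Two molecules become one unit at the saddle point, so free motion turns into vibration: the entropy term alone comes to +13.1 kcal/mol. 338 reactions counted for the class: a median correction of +13.7 kcal/mol, four in five between +12.1 kcal/mol and +14.7 kcal/mol; here it lies inside that range. A margin of 1.6 kcal/mol around the electronic barrier plus 13.7 kcal/mol took in at least four in five of these reactions: keep it for a further reaction. For this reaction the sum is 20.9 kcal/mol, the computed barrier 20.6 kcal/mol: a gap of 0.3 kcal/mol, inside the margin.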